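I start with what is drawn. The reactant is `C[C@@H:2](C[CH:4]=[O:5])[C:6]#[N:8]`. C2 carries a methyl group, the hydrogen H2, the cyano group made of C6 and N8, and a methylene group. That methylene leads on to the aldehyde carbon C4, which holds O5 by a double bond. So the nitrile and the aldehyde hang on the same short chain.

Now the product, `C[C:2]1=[C:6]=[N:8][C@@H:4]([OH:5])C1`. It is a ring of five atoms. N8 is bonded to C4. O5 has become a hydroxyl oxygen and the hydrogen on it is the former H2. C2 has no hydrogen left.

I write down the bonds. C4-N8 forms. O5-H2 forms. C2-H2 breaks. C4-O5 drops to a single bond. C2-C6 rises to a double bond. The triple bond C6-N8 is drawn as a double bond in the product. The reacting atoms C2, H2, O5, C4, N8 and C6 make a ring of six atoms at the transition state.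

My questions are these. Does the hydrogen move while the ring closes, or do the two events come one after the other? Where on the path does the transition state lie? How high is the barrier?

Two conventions before I walk the path. For how far a bond has come, the bond orders are of Wiberg's kind, in the IAO basis. For the heights, unless something else is named, an energy here is an electronic energy at B3LYP-D3(BJ)/def2-SVP in the gas phase, and a barrier is counted from the minimum at the reactant end of the path.

I begin from the reactant end and keep my eye on H2. It has two partners, C2 and O5. I want its distance to each, and I want to know where N8 stands relative to C4 at the same place. The calculation finds that at 26% of the stretch of the path in which the bonds change the electronic energy at B3LYP-D3(BJ)/def2-SVP in the gas phase is 75.7 kcal/mol above the minimum at the reactant end of the path, with C4-N8 at 2.35 Å (bond order 0.10), O5-H2 at 1.20 Å (0.45), C2-H2 at 1.66 Å (0.38).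

I note the three bond orders there and go on. What I look at next is the gap between C4 and N8, the bond that makes the ring. I also keep checking H2 against both of its partners. The place to do that is the top of the profile. In the computed path, at 66% of that stretch the energy is 85.3 kcal/mol, with C4-N8 at 2.01 Å (bond order 0.41), O5-H2 at 1.00 Å (0.77), C2-H2 at 2.21 Å (0.06).

That point is the summit, and the transition state comes at 66% of the stretch of the path in which the bonds change.

Now the question of sequence. I take the hydrogen transfer on its own. Along the path C2-H2 and O5-H2 change together. Then I set the ring closure against it. Along the path C4-N8 lags behind O5-H2.

One thing remains open, whether this sequence has a resting place in it. By the computed profile, the path runs in one stage.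

The height is what is left. The whole step costs a barrier of 85.3 kcal/mol in electronic energy above the minimum at the reactant end of the path at B3LYP-D3(BJ)/def2-SVP in the gas phase. A single-point energy on the same geometries yields a barrier of 87.1 kcal/mol in electronic energy above the minimum at the reactant end of the path at ωB97M-V/def2-TZVP//B3LYP-D3(BJ)/def2-SVP in the gas phase.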